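`C1CC1[N+:6](=[CH2:5])[O-:2].C/[CH:3]=[CH:7]/C=O>>C[C@H:3]1[O:2][N:6](C2CC2)[CH2:5][C@@H:7]1C=O`

`C=CC[N+:6](=[CH2:5])[O-:2].C/[CH:3]=[CH:7]/C=O>>C=CC[N:6]1[CH2:5][C@H:7](C=O)[C@@H:3](C)[O:2]1`

Read from left to right, both reactions drawn here are of one class: each is a 1,3-dipolar cycloaddition of a nitrone to an alkene.

Both the cyclopropyl member and the allyl member use the same alkene, crotonaldehyde, drawn trans, with a methyl group on C3 and a formyl group on C7. Both also share the nitrone core: C5 is a methylene end double-bonded to a positively charged N6, and N6 carries a negatively charged O2. In each reaction two bonds form: C5-C7 and O2-C3. No bond is cut through: C5-N6 drops to a single bond, C7-C3 drops to a single bond, and the formal charges on N6 and O2 are gone in the product. The one group changed sits on N6. In the cyclopropyl member it is a three-membered carbon ring joined through one ring carbon; in the allyl member it is a three-carbon chain joined through its methylene end, with a carbon-carbon double bond at its other end. N6 makes no new bond, and it stands next to C5 and O2, which both do. The changed group takes no part in the bond changes drawn. Each product is a saturated ring of five atoms, O2, C3, C7, C5 and N6, with the methyl group on C3, the formyl group on C7 and the changed group on N6.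

Gaps of 1.0 kcal/mol or less are left uncalled; one set of geometries, from B3LYP-D3(BJ)/def2-SVP, serves both levels; electronic energy and the gas phase apply to every barrier here; the two barriers have the same kind of zero: the separated molecules.

For the cyclopropyl member the barrier at B3LYP-D3(BJ)/def2-SVP is 8.8 kcal/mol, for the allyl member it is 4.7 kcal/mol; between the two lies a gap of 4.1 kcal/mol, the allyl member being the lower.

The barriers at ωB97M-V/def2-TZVP are 12.6 kcal/mol for the cyclopropyl member and 9.0 kcal/mol for the allyl member: the allyl member has the lower barrier, by 3.6 kcal/mol.

The barriers move by +3.8 kcal/mol for the cyclopropyl member and by +4.3 kcal/mol for the allyl member between B3LYP-D3(BJ)/def2-SVP and ωB97M-V/def2-TZVP; the gap, the allyl member's barrier less the cyclopropyl member's, goes from -4.1 kcal/mol to -3.6 kcal/mol: a move of 0.5 kcal/mol.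

For the 153 pairs counted in this class, which 197 reactions make up, the same change of level moves a barrier by 5.3 kcal/mol in the median and a pair's gap by 0.6 kcal/mol, sizes without sign; eight of ten gaps move by 1.2 kcal/mol or less; 94 of the pairs have a gap that is called at B3LYP-D3(BJ)/def2-SVP: at ωB97M-V/def2-TZVP the order is kept in 70 of these, turned round in none and too close to call in 24; this pair is one of those counted.

Where a further pair of the class comes in, the gap at B3LYP-D3(BJ)/def2-SVP stands for the gap at ωB97M-V/def2-TZVP, give or take 1.2 kcal/mol in eight cases of ten; a single barrier is another matter: its median move, 5.3 kcal/mol, is at least twice the gap's, 0.6 kcal/mol; how true either level is lies outside these numbers.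

For this pair the gap's move is 0.5 kcal/mol: within the 1.2 kcal/mol that covers eight cases of ten; the allyl member has the lower barrier at B3LYP-D3(BJ)/def2-SVP and at ωB97M-V/def2-TZVP alike: the order holds.

How often such an estimate holds was counted on some computed cases of the class; for further cases it may hold less often.

The members are compared by their exo transition states, and the endo ones are left out.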